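How high is the barrier of this step? Begin with the reaction as drawn: `n1c(nc(N)[n+](OS([O-])(=O)=O)c1N)N(CC=C)C[CH:2]=[CH2:9].[O-:6][N+:1]#[C:4]C1CCCCC1>>n1c([n+](OS(=O)(=O)[O-])c(nc1N(CC=C)C[C@@H:2]1[O:6][N:1]=[C:4](C2CCCCC2)[CH2:9]1)N)N`. The drawing shows a cycloaddition of a nitrile oxide to a terminal alkene.

What do you see on the left? The substrate has two identical alkene arms on one nitrogen. That nitrogen sits on a six-membered ring with three ring nitrogens and two amino groups, and the positively charged ring nitrogen carries a sulfate group. Only one arm reacts, and its alkene carbons are C2 and C9. C9 is the terminal methylene, and C2 bears the methylene that links it to the amine nitrogen. In the cyclohexyl nitrile oxide, C4 carries the cyclohexyl ring and is bonded to N1, which bears O6.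

Which bonds must form? C9-C4 forms and C2-O6 forms. C9-C2 becomes a single bond, and C4-N1 drops to a double bond. The product carries a new five-membered ring. The source of the structures and energies is a neural network potential named OrbMol v2. The potential mimics ωB97M-V with def2-TZVPD. A small network trained on like steps at the potential's target DFT level corrected geometries and energies alike.

How far apart are the atoms of the new bonds at the transition state? The calculation finds lengths of 2.16 Å for C9-C4 and 2.31 Å for C2-O6 in the transition state. And in the product? The optimised structure has C9-C4 at 1.50 Å at the end of the path and C2-O6 at 1.44 Å at the product end of the path.

Now for the bonding. Here, GFN2-xTB yielded both the charges and the Wiberg bond orders. How much of each new bond is present at the transition state? You read a C9-C4 bond order of 0.26 at the transition state and a C2-O6 bond order of 0.18. And the bonds of the two reactants? In the same structure there are a C9-C2 bond order of 1.71 at the transition state, a C4-N1 bond order of 2.13 and an N1-O6 bond order of 1.34.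

Now the energy. For the figures below, energies are gas-phase electronic energy, counted from the two partners' complex. So how high is it? The calculation arrives at a 19.4 kcal/mol barrier. And what about the product side? There you meet a reaction energy of -42.9 kcal/mol between the path's two minima. The start is one located arrangement of the partners, in one conformer, which need not be the lowest.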